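`[CH2:6]=[N+:5]=[N-:8].CC(C)/[CH:9]=[CH:1]/[N+](=O)[O-]`

A nitro group sits on C1 and an isopropyl group sits on C9, and those two carbons are the two ends of the double bond in the alkene `CC(C)/[CH:9]=[CH:1]/[N+](=O)[O-]`. The alkene is drawn trans, with the nitro group and the isopropyl group across the double bond from each other. Each of the two carbons also carries one hydrogen. The other partner is diazomethane, `[CH2:6]=[N+:5]=[N-:8]`, and its carbon C6 carries two hydrogens and nothing else. As a synthetic chemist I want the whole scheme in front of me, so here it is: `[CH2:6]=[N+:5]=[N-:8].CC(C)/[CH:9]=[CH:1]/[N+](=O)[O-]>>CC(C)[C@@H:9]1[N:8]=[N:5][CH2:6][C@H:1]1[N+](=O)[O-]`.

The step drawn here, read from left to right, is a 1,3-dipolar cycloaddition of a diazo compound to an alkene.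

Now the bookkeeping, atom by atom. Two bonds form in this step. The methylene end of diazomethane, C6, attaches to the carbon with the nitro group, and C6-C1 is a new bond. The terminal nitrogen, N8, attaches to the carbon with the isopropyl group, and N8-C9 is a new bond. The two partners join, and no atom leaves. C1-C9 drops to a single bond. C6-N5 drops to a single bond as well. N5-N8 is drawn as a double bond on both sides of the arrow, so the drawing alone shows no change there.

The formal charges are worth a look too. Diazomethane is drawn with a plus charge on N5 and a minus charge on N8, and in the product both of these nitrogens are drawn neutral. The nitro group keeps its own drawn charges and stays on C1.

Walking round the product, I go from C9 to N8, on to N5, then C6, then C1, and back to C9. That makes a ring of five atoms, with a nitrogen-nitrogen double bond in it. The isopropyl group now sits on a ring carbon bonded to N8, and the nitro group sits on a ring carbon bonded to C6, which is the ring's methylene. C1 and C9 are both drawn as stereocentres in the product, each still with its one hydrogen.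

At the saddle point of this step, the reacting atoms C6, N5, N8, C9 and C1 form a ring of five atoms.

How far a bond has come means the share that it has made of its change in Wiberg bond order between the path's two ends; energies are electronic, at B3LYP-D3(BJ)/def2-SVP, in the gas phase, counted from the complex of the two partners.

This step's barrier is 16.4 kcal/mol and its reaction energy -28.1 kcal/mol.

The saddle point in numbers: C6-C1 2.23 Å (bond order 0.34) and N8-C9 2.21 Å (bond order 0.33).

There the two forming bonds have come 34% of their way on the mean; in its class, 657 steps computed alike, the median is 34% and eight of ten lie between 27% and 39%: this step lies inside that span.

These steps split at their median reaction energy, -23.3 kcal/mol: the more downhill half has its saddle points at a median of 32%, the other half at 37%: in this class the bonds have come less far at the saddle points of the more downhill steps; this step is of the more downhill half.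

Taken class by class, 87 classes computed alike: the classes' saddle points lie at a median of 27% in the third with the most downhill median reaction energies (-107.9 kcal/mol to -31.5 kcal/mol), 39% in the middle third, 51% in the third at the uphill end (-9.5 kcal/mol to +39.7 kcal/mol); this step's class, at -23.3 kcal/mol, belongs to the middle third; for related steps textbooks know this direction, the more downhill the earlier the saddle point, as the Hammond postulate.

On a next step of this step's class allow for 7 points to either side of the class's median: eight of ten or more of its steps lie within that; less far the more downhill that next step is. At the more reliable ωB97M-V/def2-TZVP the median reaction energy for this step's class would be about -31 kcal/mol in place of -23.3 kcal/mol.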